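Notes for later, drawings up top. The first reaction: `C[CH:6](C)[CH:10]=O.N[CH:3]=[O:11]>>C[CH:6](C)[CH:3](N)[O:11][CH:10]=O`. The second reaction: `[CH2:2]=[CH2:9].CN[CH:12]=O>>CN[C:12](=O)[CH2:9][CH3:2]`. Neither drawing has a charge, and no drawn molecule in either has a ring. Everything on both sides is a neutral organic molecule built from carbon, hydrogen, nitrogen and oxygen.

Start with the first reaction. What goes in is an aldehyde, `C[CH:6](C)[CH:10]=O`, and formamide, `N[CH:3]=[O:11]`. The aldehyde carbon C10 carries the carbonyl oxygen and a hydrogen, and it is joined to C6, the carbon of an isopropyl group that bears the two methyl groups and one hydrogen. In formamide, C3 carries an amino group, a hydrogen and the doubly bound oxygen O11.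

Now the bonds. C6-C10 breaks, and the isopropyl group parts from the aldehyde carbon. C6-C3 forms, which puts that group on the formamide carbon. C10-O11 forms, which joins the aldehyde carbon to the formamide oxygen. C3-O11 drops to a single bond. The reacting atoms C6, C10, O11 and C3 form a ring of four atoms at the transition state.

Walking round the atoms once helps me here. C6 keeps its methyl groups and its hydrogen and swaps C10 for C3 as its neighbour. C10 swaps C6 for O11. O11 had one neighbour and now has two, bridging C3 and C10. C3 had three neighbours and now has four: C6, the amino group, its hydrogen and O11.

The product is `C[CH:6](C)[CH:3](N)[O:11][CH:10]=O`. C10 keeps its hydrogen and its own carbonyl oxygen, and with O11 on it, that end of the product is a formate ester group. Gone at the end are the aldehyde group and the amide group: the nitrogen stays on C3, and C3 bears no carbonyl oxygen now. The ester group is what was absent at the start.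

The level is ωB97M-V/def2-TZVP on geometries from B3LYP-D3(BJ)/def2-SVP in the gas phase throughout; each barrier is counted from the separated molecules. Temperature 298.15 K; zero-point and thermal terms from a frequency calculation at B3LYP-D3(BJ)/def2-SVP. For the first reaction, in kcal/mol: 68.3 in electronic energy, 69.2 with zero-point energy, 68.3 as an enthalpy, 81.9 as a free energy (harmonic, 1 atm), 80.1 as a free energy (low modes after Grimme, 1 M).

The second reaction starts from ethylene, `[CH2:2]=[CH2:9]`, and a formamide with a methyl group on nitrogen, `CN[CH:12]=O`. The two alkene carbons are C2 and C9, each a methylene end of the double bond. In the formamide, C12 carries the carbonyl oxygen, the nitrogen and the hydrogen H12. The nitrogen keeps its methyl group and its own hydrogen throughout.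

The bonds again. C12-H12 breaks. C2-H12 forms, which puts H12 on one alkene carbon. C9-C12 forms, which ties the other alkene carbon to the carbonyl carbon. C9-C2 drops to a single bond. The reacting atoms C2, C9, C12 and H12 form a ring of four atoms at the transition state.

The product is `CN[C:12](=O)[CH2:9][CH3:2]`. C12 keeps its carbonyl oxygen and its nitrogen and swaps H12 for C9. C9 stays a methylene group, and C2, with the former H12 on it, ends as a methyl group. An ethyl group now stands on the carbonyl carbon where the formyl hydrogen was, and the amide group comes through whole.

The barrier of the second reaction, kind by kind, in kcal/mol: 73.0 (electronic energy), 73.0 (with zero-point energy), 71.8 (enthalpy), 84.2 (free energy, harmonic, 1 atm), 82.2 (free energy, low modes after Grimme, 1 M). From 1 atm to 1 M both free-energy barriers fall by 1.9 kcal/mol at 298.15 K (RT ln 24.46): in each reaction two molecules become one saddle point. Apart from the standard state, the last step moves the first reaction's barrier by +0.1 and the second's by -0.1 kcal/mol: the low modes' treatment after Grimme.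

Back to the drawings: in each, two bonds form, one breaks and one drops to a single bond, and the reacting atoms close a ring of four at the transition state. The bond that breaks joins two carbons in the first reaction, and a carbon and a hydrogen in the second. The bond that drops to a single bond joins carbon and oxygen in the first reaction, and two carbons in the second. An amide group goes in on each left-hand side. It comes through whole in the second reaction, while an ester group stands at the end of the first. What travels in the first reaction is an isopropyl group. Every labelled atom of the first reaction is a carbon or an oxygen. The second reaction has H12 among its reacting atoms, and H12 is the atom that travels there. Across the pair, in the second reaction a hydrogen is among the atoms whose bonds form or break, in the first reaction none is; both start from two molecules and end as one; the two are paired because their electronic barriers lie within 5.0 kcal/mol, their heavy atoms within three, they share no molecule and are not of one class.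

The second reaction's barrier is the higher in both: by 4.7 kcal/mol in electronic energy and by 2.1 kcal/mol in free energy (low modes after Grimme, 1 M), a gap narrower by 2.6 kcal/mol. Step by step, the first reaction's barrier less the second's changes by +0.9 with zero-point energy, by +0.3 on the way to enthalpy, by +1.2 on the way to free energy and by +0.2 kcal/mol in the last step; a plus raises the first reaction's barrier against the second's. Of the four steps the step to free energy moves the gap most; that step leads in 42 of every 100 pairs of this kind (a hydrogen at the changing bonds in one reaction alone; both from two molecules to one) chosen as this one is, computed alike, in which one step leads at all. From enthalpy to free energy (harmonic, 1 atm) the first reaction's barrier shifts by +13.6 and the second reaction's by +12.4 kcal/mol; 1.2 kcal/mol lies between the two steps, and the higher one is the first reaction's. Of the first reaction's step of +13.6 kcal/mol from enthalpy to free energy (harmonic, 1 atm), translation gives +10.7, rotation +5.5, the vibrations -2.6 kcal/mol. Of the second reaction's step of +12.4 kcal/mol from enthalpy to free energy (harmonic, 1 atm), translation gives +10.4, rotation +3.9, the vibrations -1.9 kcal/mol. The gap between the two steps comes from the motion of whole molecules (translation and rotation), 1.9 kcal/mol; 0.7 kcal/mol of it is taken back by the vibrations; the larger of the two differences comes from the motion of whole molecules in 82 of 100 pairs of this kind in which this step leads. In this pair, as in 67 of 100 of its kind, the lower zero-point step is that of the reaction with a hydrogen among the atoms whose bonds form or break; here every pair of the kind is counted, whichever step leads, and only the two zero-point steps are compared.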